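What is the barrier of this step at two levels of theory, where does it stand in its class, and what is to be allowed for on a next step of that class? In `[NH:2]=[CH2:1].C=[C:4]=[CH:3][CH2:6]N>>C=[C:4](/[CH:3]=[CH:6]\N)[CH2:1][NH2:2]`, an amino group sits on C6, the carbon next to C3 of the allene unit, a terminal methylene group sits on C4, and C1 and N2 carry hydrogen alone. By its class are meant the steps of two public data sets, computed anew, that share its pattern of bonds formed, broken and changed in order between the same elements.

One partner, `[CH2:1]=[NH:2]`, is an imine: C1 is a methylene carbon with two hydrogens, double-bonded to N2, which bears one hydrogen. The other, `C=[C:4]=[CH:3][CH2:6]N`, is an allene with an aminomethyl group on one end. Its terminal methylene carbon is double-bonded to C4, the central carbon, which bears no hydrogen. C4 is double-bonded to C3, which bears one hydrogen and a single bond to C6. C6 bears the amino group and two hydrogens, one of which is H6.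

Two bonds form and one breaks. C1-C4 forms between the imine carbon and the central allene carbon. H6 passes from C6 to the imine nitrogen: C6-H6 breaks and N2-H6 forms. C4-C3 drops to a single bond, C3-C6 rises to a double bond, and C1-N2 drops to a single bond. At the saddle point the reacting atoms C1, N2, H6, C6, C3 and C4 form a ring of six atoms. The product, `C=[C:4](/[CH:3]=[CH:6]\N)[CH2:1][NH2:2]`, has a new aminomethyl group on C4, made up of C1 with its two hydrogens and N2 with two hydrogens, and a new double bond between C3 and C6, with C6 now bearing one hydrogen beside its amino group.

On geometries from B3LYP-D3(BJ)/def2-SVP throughout: electronic energies in the gas phase, with barriers from the separated molecules. The barrier of this step: 27.9 kcal/mol at M06-2X/def2-TZVP; 29.3 kcal/mol at ωB97M-V/def2-TZVP; the move, +1.4 kcal/mol. Its class, 52 steps computed alike, has a median of +1.4 kcal/mol for that change, with eight of ten from +0.3 kcal/mol to +2.1 kcal/mol: this step lies inside that span. The barrier at M06-2X/def2-TZVP with the class's median added came within 1.1 kcal/mol of the barrier at ωB97M-V/def2-TZVP in eight of ten or more of these steps: allow for as much on a next step of the class. For this step the sum is 29.3 kcal/mol and the barrier at ωB97M-V/def2-TZVP 29.3 kcal/mol: 0.0 kcal/mol apart, within the allowance; without the median added the miss is 1.4 kcal/mol; this step is itself among the 52 steps counted.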